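Your answer starts with the groups beside each moving bond, and the opening drawing is `O=c1c2[c:8]([c:2](-[c:3]3[cH:4]cc(F)n[c:5]3F)[n:1]n1Cc1ccc(Cl)cc1)[CH2:6]CCC2` (case A). Its moving part, C2-C3, joins a pyridazinone ring, which has a carbonyl group and a chlorobenzyl group on nitrogen, to a pyridine ring carrying two fluorines. Of the four atoms beside the axis of case A, N1 is bare, C8 belongs to a fused ring, C4 bears a hydrogen and C5 bears a fluorine. The source of both geometries and energies is OrbMol v2, which is a neural network potential. Follow each turning ring by its two edges, taking one edge and then the opposite one. Going through the plane brings C8 of case A past C4 and N1 past C5. Before the turn the angle between the two ring planes of case A is about 60°, at the saddle point 7°, after the turn about 75°. Where C8 of case A passes C4, H6···H4 closes to 1.87 Å in the transition state.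

The second drawing is `Cc1cc([C@@H]2CS(=O)(=O)[O:11][c:9]3c2c(C2CC2)[n:13][n:16]3-[c:15]2[c:10](F)ccc[cH:14]2)ccc1Br` (case B). Here the moving bond runs from a nitrogen of a pyrazole ring to a fluorophenyl ring. The pyrazole also holds a cyclopropyl group, and O11 on C9 belongs to a six-membered ring of sulfur, oxygen and carbon, where the sulfur carries two further oxygens and a ring carbon carries a phenyl ring with bromine and methyl groups. Around N16-C15 of case B, C9 belongs to a fused ring, N13 is bare, C10 bears a fluorine and C14 bears a hydrogen. At the saddle point C9 of case B faces C14 and N13 faces C10. Before the turn the angle between the two ring planes of case B is about 55°, at the saddle point 0°, after the turn about 55°. On the edge where C9 of case B faces C14, the closest contact at the transition state is O11···H14 at 2.16 Å.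

The third drawing is `COc1cc[cH:21][c:22](-[c:20]2[n:17]c(SC)nc3sc(C(=O)NC(C)(C)C)c([NH2:18])[c:24]32)[c:23]1F` (case C). A pyrimidine ring with a methylthio group is joined through C20-C22 to a phenyl ring that has a methoxy group beside its fluorine. A thiophene ring shares an edge with the pyrimidine and holds an amino group and a tertiary butyl amide. Around C20-C22 of case C, N17 is bare, C24 belongs to a fused ring, C21 bears a hydrogen and C23 bears a fluorine. At the saddle point C24 of case C faces C21 and N17 faces C23. The twist about C20-C22 of case C goes from about 70° before the turn to 23° at the saddle point and to about 65° after the turn. On the edge where C24 of case C faces C21, the closest contact at the transition state is H18···H21 at 1.92 Å. Each shows the passage of two joined aromatic rings through a common plane.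

Now to your one line: how do the three barriers rank? Values are gas-phase electronic energy, counted from the starting form. Reading down the cases, the computation returns a barrier of 10.6 kcal/mol for case A and a saddle point 5.0 kcal/mol above the start for case B. The third entry is a saddle point 15.7 kcal/mol above the start for case C. Each barrier comes from one starting conformer only. Each step also has an end point to note. Counted from the start, the final form of case A is 1.2 kcal/mol higher. The step of case B ends 1.1 kcal/mol above its start. The end of case C lies at 0.0 kcal/mol against the start, which counts as level. From the lowest barrier to the highest the order is case B, case A, case C. All three drawings share one pattern, with a ring nitrogen on one side of the axis and a fluorine on the other. These are different molecules, so a gap in barrier need not come from the axis alone. Their frames plainly part ways: case B turns on a bond from nitrogen to carbon, while cases A and C turn on a bond between two carbons. One saddle point was found in each molecule, and others may exist. One last word concerns where the energies come from. The potential was fitted to ωB97M-V with def2-TZVPD.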